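Two bonds have to be made and two broken in `C[C:4](CN[CH:1]([OH:7])[CH2:3]N)=[O:5]>>C[C:4](CN[CH:1]=[O:7])([OH:5])[CH2:3]N`: C3-C4 and O5-H7 form, C1-C3 and O7-H7 break. The bonds that change in this step: a carbon-carbon bond forms, a hydrogen-oxygen bond forms, a carbon-carbon bond breaks, a hydrogen-oxygen bond breaks, a carbon-oxygen single bond becomes a double bond and a carbon-oxygen double bond becomes a single bond; the members of its class, steps that start from one molecule, drawn from two public data sets and recomputed here, share this pattern. The class takes in which changing bonds share an atom and leaves out all else in a structure; in size the members go up to 10 non-hydrogen atoms. The reactant is an open chain in which a methyl ketone and a hemiaminal carbon are linked through a methylene group and a secondary amine nitrogen. C4 is the ketone carbon, with O5 as its carbonyl oxygen, and it bears the methyl group and that methylene group. C1 is the hemiaminal carbon: it bears one hydrogen, the hydroxyl group on O7, the chain nitrogen and C3, a methylene carbon that carries a primary amino group. C3 changes its partner from C1 to C4 and takes the amino group with it. C1-O7 rises to a double bond, and C4-O5 drops to a single bond. At the saddle point the reacting atoms C1, C3, C4, O5, H7 and O7 form a ring of six atoms. What is new in the product lies at two centres: C1 is now a formamide carbon, and C4 is a tertiary alcohol carbon bearing the hydroxyl group on O5 and the aminomethyl group. The geometries come from B3LYP-D3(BJ)/def2-SVP; the barriers, electronic energies in the gas phase, count from the minimum at the reactant end of the path. 70.8 kcal/mol at M06-2X/def2-TZVP, 71.1 kcal/mol at ωB97M-V/def2-TZVP: this step's barrier moves by +0.3 kcal/mol between the two. Among the 178 steps of its class computed alike the median move is +0.4 kcal/mol; between -0.5 kcal/mol and +2.2 kcal/mol lie eight of ten: this step lies inside that span. A small median move, +0.4 kcal/mol: the allowance is what to mind; what carries over to a next step computed alike is the barrier at M06-2X/def2-TZVP plus the class's median, with an allowance of 1.8 kcal/mol, as an estimate of the barrier at ωB97M-V/def2-TZVP: the sum lay that near in eight of ten or more of the steps counted. This step's own barriers, 70.8 kcal/mol at M06-2X/def2-TZVP and 71.1 kcal/mol at ωB97M-V/def2-TZVP, differ by 0.3 kcal/mol; the sum with the median, 71.2 kcal/mol, is 0.1 kcal/mol off, within the allowance. This step belongs to the 178 steps counted.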